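`CN(C)[C:5](=[CH2:4])[O:9][CH2:8]/[CH:1]=[CH:2]/C1CC1`

C4-C2 has to be made and O9-C8 has to be broken in `CN(C)[C:5](=[CH2:4])[O:9][CH2:8]/[CH:1]=[CH:2]/C1CC1>>CN(C)[C:5]([CH2:4][C@H:2](C1CC1)[CH:1]=[CH2:8])=[O:9]`.

The step drawn here, read from left to right, is a Claisen-type [3,3]-sigmatropic rearrangement of an allyl vinyl or allyl aryl ether, sulfide or amine.

The reactant is an open chain of six atoms, C4, C5, O9, C8, C1 and C2, with groups on both ends of the oxygen. On one side of O9 stands C5, which bears a dimethylamino group and is double-bonded to C4, a methylene end. On the other side stands C8, a methylene carbon bound to O9 and to C1. C1 is double-bonded to C2, and across that double bond C8 and the cyclopropyl ring on C2 are trans. Alongside the two drawn changes, C5-O9 rises to a double bond, C4-C5 drops to a single bond, C8-C1 rises to a double bond, and C1-C2 drops to a single bond. At the saddle point the reacting atoms form a ring of six in a chair shape. In the product, C5 belongs to a dimethylamide group, C8 is a methylene end, and C2 is a stereocentre bearing hydrogen, the cyclopropyl ring, C1 and C4.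

B3LYP-D3(BJ)/def2-SVP, gas phase, for energies, geometries and harmonic frequencies alike; in this class one molecule passes through the saddle point, and both barriers count from the reactant at its lowest located minimum. No vibration is ever at rest; what all of them keep at absolute zero is the zero-point energy, and its change enters the barrier. A correction of -1.2 kcal/mol leads from this step's barrier of 19.7 kcal/mol in electronic energy to 18.5 kcal/mol with zero-point energy. The class is counted over 2,211 steps: their median correction is -1.4 kcal/mol, and four in five of them fall between -1.8 kcal/mol and -0.9 kcal/mol; the step told here lies inside that range. A margin of 0.5 kcal/mol around the electronic barrier less 1.4 kcal/mol took in at least four in five of these steps: keep it for a further step. Checked on this step itself: 18.3 kcal/mol from the rule, 18.5 kcal/mol from the calculation, a distance of 0.2 kcal/mol, inside the margin.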